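`C[N+:2](=[CH2:1])[N-:3]C(=O)C(F)(F)F.COC(OC)[C:7]#[CH:9]>>COC(OC)[C:7]1=[CH:9][N:3](C(=O)C(F)(F)F)[N:2](C)[CH2:1]1`

`C[N+:2](=[CH2:1])[N-:3]C(=O)C(F)(F)F.N#CC[C:7]#[CH:9]>>C[N:2]1[CH2:1][C:7](CC#N)=[CH:9][N:3]1C(=O)C(F)(F)F`

Each of the two reactions drawn here, read from left to right, is a 1,3-dipolar cycloaddition of an azomethine imine to an alkyne.

The two members differ at a single position, the group on C7 of the alkyne. In the dimethoxymethyl member that group is a carbon bearing one hydrogen and two methoxy groups; in the cyanomethyl member it is a methylene carbon bearing a cyano group. The partner of each alkyne is one and the same azomethine imine, a chain of three atoms: C1, N2 and N3. C1 is a methylene end joined to N2 by a double bond. N2 carries a methyl group and the formal positive charge, and N3 carries the formal negative charge and a trifluoroacetyl group. Each alkyne is terminal, with one hydrogen on C9. The varied group therefore stands directly on a reacting atom, one that takes on a new bond, and its own atoms are drawn unchanged from reactant to product. In both reactions two bonds form, C1-C7 and N3-C9. C1-N2 drops to a single bond, and the triple bond C7-C9 becomes a double bond. The formal charges on N2 and N3 disappear. Each product is a neutral five-membered ring of C1, N2, N3, C9 and C7, with its two nitrogens adjacent and its double bond between C7 and C9. The methyl group remains on N2 and the trifluoroacetyl group on N3.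

One set of geometries, from B3LYP-D3(BJ)/def2-SVP, serves both levels; which barrier is the lower is said only for gaps over 1.0 kcal/mol; the two barriers have the same kind of zero: the separated molecules; every barrier below is an electronic energy in the gas phase.

The barriers at M06-2X/def2-TZVP are 10.2 kcal/mol for the dimethoxymethyl member and 12.2 kcal/mol for the cyanomethyl member; between the two lies a gap of 2.0 kcal/mol, the dimethoxymethyl member being the lower.

The dimethoxymethyl member comes to a barrier of 9.3 kcal/mol at ωB97M-V/def2-TZVP, the cyanomethyl member to one of 11.5 kcal/mol, a gap of 2.2 kcal/mol with the dimethoxymethyl member as the lower.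

The dimethoxymethyl member's barrier moves by -0.9 kcal/mol from M06-2X/def2-TZVP to ωB97M-V/def2-TZVP, the cyanomethyl member's by -0.7 kcal/mol; with its sign, as the cyanomethyl member's barrier less the dimethoxymethyl member's, the gap reads +2.0 kcal/mol and then +2.2 kcal/mol: a move of 0.2 kcal/mol.

Across 259 counted pairs of 252 reactions in this class, a barrier's move has a median size of 1.0 kcal/mol, a gap's move one of 0.2 kcal/mol, and eight of ten gaps move by no more than 0.4 kcal/mol; where the gap is called at M06-2X/def2-TZVP, in 197 pairs, the order holds at ωB97M-V/def2-TZVP in 196, turns in none and is too close to call in 1; the class's count takes in this pair too.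

With a further pair of the class in view, the gap at M06-2X/def2-TZVP stands for the gap at ωB97M-V/def2-TZVP, give or take 0.4 kcal/mol in eight cases of ten; against a gap's 0.2 kcal/mol, a barrier's own median move is 1.0 kcal/mol: twice as much or more; what is counted is what the change of level does to a pair's gap, not the error of either level.

With 0.2 kcal/mol, the move of this pair's gap lies within the allowance of 0.4 kcal/mol; the dimethoxymethyl member has the lower barrier at M06-2X/def2-TZVP and at ωB97M-V/def2-TZVP alike: the order holds.

How often such an estimate holds was counted on some computed cases of the class; for further cases it may hold less often.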